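What is on the page? `[CH2:6]=[C:12]=[CH:14][CH3:8]>>[C:12](#[CH:6])[CH:14]=[CH2:8].[H][H]` is the first reaction. `[H]/N=[C:7](/C)[C@H:10](C)[CH2:13][OH:9]>>C[CH:10]=[CH2:13].[H]/N=[C:7](/C)[OH:9]` is the second reaction.

I take the first reaction. One molecule goes in, `[CH2:6]=[C:12]=[CH:14][CH3:8]`, and I read it as an allene with a methyl group on one end. The chain holds four carbons. C6 is the methylene end and carries two hydrogens, one of them H6. C12 is the central carbon of the allene and carries none. C14 carries one hydrogen and links C12 to C8. C8 is the methyl carbon, with three hydrogens, one of them H8. I count six bonds to hydrogen on the left of the arrow. The molecule holds carbon and hydrogen and nothing else. No formal charge appears anywhere in the drawing.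

Now the right side. Two molecules stand there. One is `[CH:6]#[C:12][CH:14]=[CH2:8]`, a chain of the same four carbons with a triple bond at one end and a double bond at the other. The other is `[H][H]`, molecular hydrogen. I commit to the bond changes. H6 leaves C6, so C6-H6 breaks. H8 leaves C8, so C8-H8 breaks. The two departing hydrogens end up bonded to each other, so H8-H6 forms. That makes one bond formed and two broken. Three carbon-carbon bonds change their order along the chain. C6-C12 rises to a triple bond. C14-C12 drops to a single bond. C8-C14 rises to a double bond. Every carbon of the chain has a part in the change, and the chain itself stays whole. Reading around, H6, C6, C12, C14, C8 and H8 make a ring of six atoms at the transition state. At the end there is a triple bond that was absent at the start, and a free hydrogen molecule.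

All barriers here stand at ωB97M-V/def2-TZVP on geometries from B3LYP-D3(BJ)/def2-SVP in the gas phase; each barrier is counted from the minimum at the reactant end of the path. Zero-point and thermal terms come from a frequency calculation at B3LYP-D3(BJ)/def2-SVP, at 298.15 K. The first reaction's barrier in kcal/mol: electronic energy 82.3; with zero-point energy 77.2; enthalpy 76.6; free energy (harmonic, 1 atm) 77.8; free energy (low modes after Grimme, 1 M) 77.8.

I turn to the second reaction. Again one molecule goes in, `[H]/N=[C:7](/C)[C@H:10](C)[CH2:13][OH:9]`. I walk along it. C7 carries a double bond to a nitrogen, and that nitrogen carries one hydrogen. C7 also carries a methyl group. C7 is joined to C10. C10 is a stereocentre as drawn, with one hydrogen, a methyl group and C13 on it. C13 is a methylene carbon. O9 sits on C13 and carries a hydrogen. So the molecule has an imine group at one end and a primary alcohol at the other. I count eleven bonds to hydrogen on the left of the arrow. Carbon, hydrogen, nitrogen and oxygen all appear, and again no formal charge is drawn.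

The right side holds two molecules as well. One is `[CH2:13]=[CH:10]C`, propene. The other is `[H]/N=[C:7](/C)[OH:9]`, where C7 keeps its methyl group and its nitrogen and now carries the hydroxyl group. I commit to the bond changes here too. C10-C7 breaks, so the carbon chain comes apart. C13-O9 breaks, so the oxygen leaves C13. C7-O9 forms, so the oxygen ends up on C7. C10-C13 rises to a double bond. The atoms C7, C10, C13 and O9 make a ring of four atoms at the transition state. The hydrogen on O9 stays on its oxygen all the way. The carbon-nitrogen double bond stands on both sides of the arrow. Both methyl groups stay on their carbons. C10 is a stereocentre on the left and an alkene carbon in propene.

From electronic energy to free energy, the second reaction's barrier in kcal/mol reads 81.7 (electronic energy), 78.2 (zero-point energy added), 78.2 (enthalpy), 78.5 (free energy, harmonic, 1 atm), 78.5 (free energy, low modes after Grimme, 1 M).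

I go back to the two drawings and read them across. Each has one molecule on the left and two on the right. Each has one bond that forms and two that break. The ring of reacting atoms holds six atoms in one drawing and four in the other. The allene is all carbon and hydrogen, and the imine alcohol carries nitrogen and oxygen as well. In the allene two hydrogens move off and the carbon chain stays whole. In the imine alcohol an oxygen moves across and the carbon chain comes apart. Three carbon-carbon bonds change their order in the allene, and one does in the imine alcohol. One product of the allene is a molecule made of two hydrogens alone, while both products of the imine alcohol hold carbon. Each left side is a single molecule.

From 1 atm to 1 M neither free-energy barrier moves: in each reaction one species becomes one saddle point. The low modes' treatment after Grimme moves the first reaction's barrier by 0.0 and the second's by 0.0 kcal/mol in the last step, apart from the standard state.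

Read across the two drawings, in the first reaction a hydrogen is among the atoms whose bonds form or break, in the second reaction none is; both start from one molecule and end as more than one; the two are paired because their electronic barriers lie within 5.0 kcal/mol, their heavy atoms within three, they share no molecule and are not of one class. In electronic energy and in free energy (low modes after Grimme, 1 M) alike the two barriers lie within 1.0 kcal/mol of each other. Zero-point energy changes the first reaction's barrier less the second's by -1.6, the step to enthalpy by -0.6, the step to free energy by +0.9 and the last step by 0.0 kcal/mol: -1.3 kcal/mol in all, from +0.6 kcal/mol in electronic energy to -0.7 kcal/mol in free energy (low modes after Grimme, 1 M); a plus raises the first reaction's barrier against the second's. No other step moves the gap as far as zero-point energy does; among pairs of this kind (a hydrogen at the changing bonds in one reaction alone; both from one molecule to more than one) drawn as this one is, computed alike, in which one step leads at all, it is that step in 81 of every 100; zero-point energy and the step to free energy pull against each other. Adding zero-point energy moves the first reaction's barrier by -5.1 and the second reaction's by -3.5 kcal/mol: the first reaction's step is the lower by 1.6 kcal/mol.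

C8-H8 sits at the methyl end of the chain of four carbons as drawn, at the opposite end from C6.

I count: the first reaction has six modes above 2,500 cm-1 in the reactant and four at the saddle point; the second has eleven and eleven; in both the first count equals the number of bonds to hydrogen atoms; C8-H8 and C6-H6, the two bonds to hydrogen that break in the first reaction, stand beside two such modes that are missing at its saddle point; the second reaction has no bond to hydrogen that breaks and keeps every such mode. Next, the stretches of those bonds against everything else: the first reaction's zero-point step has -8.3 from the modes above 2,500 cm-1 and +3.2 kcal/mol from all other modes together, the second's +0.6 and -4.1 kcal/mol: the part of the modes above 2,500 cm-1 is the lower in the first reaction, by 8.9 kcal/mol. For my two drawings, the allene that sends off two hydrogens and the imine alcohol that keeps all of its hydrogens, as in 82 of 100 pairs of this kind, the reaction with a hydrogen among the atoms whose bonds form or break has the lower zero-point step; this share is counted over all pairs of the kind, and asks only which zero-point step is the lower. The modes above 2,500 cm-1 are the stretches of the bonds to hydrogen; in the first reaction the two bonds to hydrogen that break have no such stretch at the saddle point, and these stretches' zero-point energy comes off the barrier; the modes above 2,500 cm-1 put 8.9 kcal/mol between the two zero-point steps, and all other modes together take back 7.3 kcal/mol of it.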